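Problem. Take the rearrangement `Cl[c:7]1[cH:4][cH:3][cH:11][c:12]([O:5][CH2:2][CH:1]=[CH2:13])[cH:6]1>>Cl[C:7]1=[CH:4][CH:3]=[CH:11][C:12](=[O:5])[C@@H:6]1[CH2:13][CH:1]=[CH2:2]`. At M06-2X/def2-TZVP on geometries from B3LYP-D3(BJ)/def2-SVP, in the gas phase, what is the barrier as electronic energy, counted from the reactant at its lowest located minimum? And how long is each forming or breaking bond at the transition state?

I start from the drawing. An allyl group hangs on O5 through C2. O5 sits on ring carbon C12. C6 is the ring neighbour of C12, and it lies between C12 and the chlorine-bearing C7. In the product the allyl chain is attached to C6 through C13. So C6-C13 forms. O5-C2 breaks. I count the atoms involved: O5, C2, C1, C13, C6, C12. That makes a ring of six, and the calculation finds it as a chair.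

Now the open questions. Does all this happen in a single pass? At this level, the path runs in one stage. Which of the two bonds has moved further at the saddle point? Here O5-C2 has come 68% of the way from its reactant to its product Wiberg bond order at the transition state, while C6-C13 has come 39% of the way from its reactant to its product Wiberg bond order. Where on the path does the saddle point lie? The calculation says the transition state is central. Is it a true saddle point? It has a single imaginary frequency of 386i cm-1. What does the product cost in energy? This level gives a reaction energy of 10.7 kcal/mol in electronic energy between the separate, relaxed molecules of the two sides at M06-2X/def2-TZVP//B3LYP-D3(BJ)/def2-SVP in the gas phase.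

To sum up, the barrier is 39.9 kcal/mol in electronic energy, counted from the reactant, at M06-2X/def2-TZVP in the gas phase. At the saddle point C6-C13 is 2.20 Å and O5-C2 is 2.11 Å.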